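Student: How do I work out what happens in this fragmentation, and what it costs?

Here is the problem in full. Take the step `[H]/N=[CH:6]\[CH:8]=[C:9](\N)[NH:7]N>>N[C:9]#[CH:8].[H]/N=[CH:6]\[NH:7]N`, in which one chain gives two molecules. What are the barrier and the reaction energy of this step? The level is B3LYP-D3/TZVP in the gas phase and the energies are given in electronic energy, unless something else is named; a barrier is counted from the reactant as the data set optimised it on its own. The energies are the RGD1 data set's own, at B3LYP-D3/TZVP; the set assigned the saddle point to this reaction with a trained classifier and reports no path followed from it at a DFT level; bond orders and charges are ours, at B3LYP-D3(BJ)/def2-SVP on the data set's geometries.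

Begin with the drawn structures. In the reactant `[H]/N=[CH:6]\[CH:8]=[C:9](\N)[NH:7]N`, C6 is an imine carbon bonded to C8. C8 is double-bonded to C9, and C9 bears an amino group and the hydrazino nitrogen N7. On the product side stand `N[C:9]#[CH:8]` and `[H]/N=[CH:6]\[NH:7]N`. In the second of these N7 sits on C6, and C6 no longer has a carbon neighbour. So N7-C6 forms, C8-C6 breaks and N7-C9 breaks. What remains of C8 and C9 is drawn with a triple bond in the amino alkyne.

Which atoms take part at the saddle point? C6, C8, C9 and N7 stand in a row in the reactant, and the new bond joins the two outer atoms, so the reacting atoms form a ring of four.

How are the distances in that ring? The calculation gives 1.56 Å for N7-C6 and 1.65 Å for C8-C6 and 2.15 Å for N7-C9 at the transition state.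

How far has each bond come? A word on terms: by bond order is meant the Wiberg bond order in the IAO basis, by charge the IAO charge, at B3LYP-D3(BJ)/def2-SVP on the data set's geometries. For the forming bond, the calculation finds that N7-C6 has made 68% of its change in bond order at the transition state. For the two breaking bonds, the calculation finds that C8-C6 has made 34% of its change in bond order, and N7-C9 has made 74% of its change in bond order. How do the two breaking bonds compare? By the calculation, the bond order of N7-C9 at the transition state, 0.29, is smaller than that of C8-C6, 0.74. And the carbon-carbon bond that stays in the alkyne? The calculation gives a C9-C8 bond order of 2.01 at the transition state.

Where does the saddle point stand between the two sides? Over the ring, the three forming and breaking bonds have made 59% of their change in bond order on average, and this is a central transition state. How evenly the changes are shared is put by the calculation as a synchronicity of 0.79 at the transition state.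

Now, how high is the climb? For this four-membered arrangement the calculation gives a barrier of 90.1 kcal/mol in electronic energy at B3LYP-D3/TZVP in the gas phase (above the reactant as the data set optimised it on its own).

What is the balance between the one molecule and the two? The calculation gives a reaction energy of 41.4 kcal/mol in electronic energy at B3LYP-D3/TZVP in the gas phase (between the molecules of the two sides, each as the data set optimised it on its own).

And what does the way back cost, with the two fragments joining again? The calculation gives a reverse barrier of 48.7 kcal/mol in electronic energy at B3LYP-D3/TZVP in the gas phase (above the separate products, each as the data set optimised it on its own).

Answer: a barrier of 90.1 kcal/mol in electronic energy at B3LYP-D3/TZVP in the gas phase (above the reactant as the data set optimised it on its own); a reaction energy of 41.4 kcal/mol in electronic energy at B3LYP-D3/TZVP in the gas phase (between the molecules of the two sides, each as the data set optimised it on its own).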